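Amino groups stand on both inner carbons of the open-chain diene in the step `C/C=[C:3](N)\[C:7](=[CH:5]\C)[NH2:9]>>C/C=[C:3](/N)[CH:5](C)[C-:7]=[NH2+:9]`: C7 bears the amino nitrogen N9, and C3 bears an unlabelled amino group. C3 and C7 are bonded to each other, and each also carries a double bond: C7 to C5, and C3 to an unlabelled carbon. C5 bears one hydrogen and a methyl group, and the unlabelled alkene carbon on C3 likewise bears one hydrogen and a methyl group. The reactant is a neutral chain of six carbons with a methyl carbon at each end. By its class are meant the steps of two public data sets, computed anew, that share its pattern of bonds formed, broken and changed in order between the same elements. Four bonds change in this step, all of them among the labelled atoms C3, C5, C7 and N9. C3-C7 breaks and C3-C5 forms, so the alkenyl unit on C3 passes from C7 to the neighbouring carbon C5. That unit travels whole: C3 keeps its amino group and its double bond to the unlabelled carbon. In the same step, C7-C5 drops to a single bond and C7-N9 rises to a double bond. At the saddle point of this shift, three of the four labelled atoms, C3, C5 and C7, form a three-membered ring, and C7-N9 lies outside it. In the product, the new bond joins C5 to C3, and C5 is a saturated carbon bearing hydrogen, a methyl group, C3 and C7. C7 is left with two neighbours, C5 and N9, and bears a formal negative charge. N9 bears two hydrogens and a formal positive charge, and the product carries no net charge. On geometries from B3LYP-D3(BJ)/def2-SVP throughout: electronic energies in the gas phase, with barriers from the minimum at the reactant end of the path. This step's barrier is 64.9 kcal/mol at M06-2X/def2-TZVP and 65.2 kcal/mol at ωB97M-V/def2-TZVP: it moves by +0.3 kcal/mol. The class's own record, 116 steps computed alike: a median move of -0.3 kcal/mol, eight of ten from -1.1 kcal/mol to +0.6 kcal/mol: this step lies inside that span. Between M06-2X/def2-TZVP and ωB97M-V/def2-TZVP the class's median move is small, -0.3 kcal/mol: on a next step of this class computed alike it is the allowance that counts: 0.9 kcal/mol around the barrier at M06-2X/def2-TZVP with the median added, as in eight of ten or more of these steps. For this step too the sum came within the allowance: 64.6 kcal/mol, 0.6 kcal/mol from its barrier at ωB97M-V/def2-TZVP; with nothing added the two barriers lie 0.3 kcal/mol apart; this step is itself among the 116 steps counted.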